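Two bonds have to be made in `C[Si](C)(C)[C:8]#[N+:4][O-:5].C[C:9]#[CH:3]>>C[Si](C)(C)[c:8]1[n:4][o:5][c:9](C)[cH:3]1`, C8-C3 and O5-C9, and none is drawn as breaking. The step drawn here, read from left to right, is a 1,3-dipolar cycloaddition of a nitrile oxide to an alkyne. The nitrile oxide `C[Si](C)(C)[C:8]#[N+:4][O-:5]` has a carbon, C8, that carries a trimethylsilyl group and is triply bonded to N4. N4 bears the formal positive charge and is bonded to O5, which bears the formal negative charge. The alkyne `[CH:3]#[C:9]C` is propyne, and its triple bond joins C3, the terminal carbon, to C9, the internal carbon. The drawing pairs the ends in one way: C8 of the nitrile oxide goes to C3, and O5 goes to C9. The product `C[c:9]1[cH:3][c:8]([Si](C)(C)C)[n:4][o:5]1` has a new five-membered isoxazole ring, with the trimethylsilyl group on C8, the methyl group on C9 and a hydrogen on C3. Written with alternating bonds, the ring has C8-N4 and C3-C9 as double bonds where the starting molecules have triple bonds. The formal charges on N4 and O5 are gone. Electronic energies in the gas phase, barriers from the separated molecules; both levels on geometries from B3LYP-D3(BJ)/def2-SVP. This step's barrier is 15.8 kcal/mol at B3LYP-D3(BJ)/def2-SVP and 18.3 kcal/mol at B3LYP-D3(BJ)/def2-TZVP: it moves by +2.5 kcal/mol. The class's own record, 138 steps computed alike: a median move of +2.8 kcal/mol, eight of ten from +2.1 kcal/mol to +3.7 kcal/mol: this step lies inside that span. What carries over to a next step computed alike is the barrier at B3LYP-D3(BJ)/def2-SVP plus the class's median, with an allowance of 0.9 kcal/mol, as an estimate of the barrier at B3LYP-D3(BJ)/def2-TZVP: in the class itself that held for eight of ten or more of the steps. If nothing is added, this step's barrier at B3LYP-D3(BJ)/def2-SVP is 2.5 kcal/mol off the one at B3LYP-D3(BJ)/def2-TZVP; the class's median added gives a sum of 18.6 kcal/mol, 0.3 kcal/mol away: within the allowance. This step is not among the 138 steps counted.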